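`CC[C:5](CC)=[N+:7]([O-])[O-].CC[CH:9]=[O:8]`

Notes to self, worked from the drawing up. The groups come off the structures directly. C5 carries two ethyl groups and a double bond to N7. N7 carries two oxygens, each drawn with a negative charge, and has the formal plus on itself. C9 is the carbonyl carbon of the other partner: it carries one ethyl group and one hydrogen, and O8 sits on it by a double bond. The step as drawn: `CC[C:5](CC)=[N+:7]([O-])[O-].CC[CH:9]=[O:8]>>CC[C:5](CC)([N+:7](=O)[O-])[C@@H:9](CC)[O-:8]`.

The step drawn here, read from left to right, is an addition of a nitronate to an aldehyde, the carbon-carbon step of the Henry reaction.

Bookkeeping across the arrow. C5-C9 forms. C5-N7 drops to a single bond, and C9-O8 drops to a single bond. On the right, C5 has three carbon neighbours plus N7, and C9 has its ethyl group, its hydrogen, O8 and C5. O8 now bears a negative charge as drawn, while N7 keeps its formal plus, with one oxygen double-bonded and one oxygen negative. The charges on the left add to a single negative charge, and so do those on the right. Every heavy atom on the left stands on the right too, so this is an addition with nothing leaving.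

For the numbers, the level is B3LYP-D3(BJ)/ma-def2-SVP (with p functions on hydrogen) in a conductor-like polarizable continuum model of dimethyl sulfoxide, the energies are given in electronic energy and a barrier is counted from the complex of the two partners, unless something else is named; the geometries were optimised in that medium too. Also, charges are IAO charges and bond orders are Wiberg bond orders in the IAO basis. The path has a single stage.

How far apart do C5 and C9 stand at the start of the stretch in which the bonds change? At 1% of the stretch of the path in which the bonds change, the electronic energy at B3LYP-D3(BJ)/ma-def2-SVP (with p functions on hydrogen) in a conductor-like polarizable continuum model of dimethyl sulfoxide is 2.0 kcal/mol above the complex of the two partners, with C5-C9 at 2.71 Å (bond order 0.07).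

Where on the stretch does the change in C5-C9 reach its midpoint? C5-C9 is half changed at 71% of the stretch of the path in which the bonds change.

Where does the transition state lie? The transition state is reached at 80% of that stretch. Same two atoms, C5 and C9: at 80% of the stretch of the path in which the bonds change, the electronic energy at B3LYP-D3(BJ)/ma-def2-SVP (with p functions on hydrogen) in a conductor-like polarizable continuum model of dimethyl sulfoxide is 7.6 kcal/mol above the complex of the two partners, with C5-C9 at 1.95 Å (bond order 0.51). For the whole step the calculation gives a 6.2 kcal/mol reaction energy at B3LYP-D3(BJ)/ma-def2-SVP (with p functions on hydrogen) in a conductor-like polarizable continuum model of dimethyl sulfoxide, in electronic energy, between the minima at the two ends of the path.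

How high is the barrier? The climb comes out as a barrier of 7.6 kcal/mol at B3LYP-D3(BJ)/ma-def2-SVP (with p functions on hydrogen) in a conductor-like polarizable continuum model of dimethyl sulfoxide, in electronic energy, above the complex of the two partners, and beside it stands a barrier of 7.5 kcal/mol at ωB97M-V/def2-TZVP//B3LYP-D3(BJ)/ma-def2-SVP (with p functions on hydrogen) in a conductor-like polarizable continuum model of dimethyl sulfoxide, in electronic energy, above the complex of the two partners.

How far has the forming bond come at the transition state? Early or late is judged here by the bond order: the forming bond has come 64% of its way at the transition state (early under 40%, late over 60%), which makes it late; the place on the way, in per cent of the stretch, is a second measure.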